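The question is how high the barrier of the step `CC1(C)O[C@H](CO1)COC(Nc1ccc(N(Cc2ccc(cc2)F)C[C:8]#[CH:1])cc1)=O.c1c(F)ccc(C[N:6]=[N+:9]=[N-:4])c1>>C1(C)(O[C@H](CO1)COC(=O)Nc1ccc(cc1)N(Cc1ccc(F)cc1)C[c:8]1[n:4][n:9][n:6]([cH:1]1)Cc1ccc(cc1)F)C` stands, and how long C1-N6 and C8-N4 are at its transition state.

The forecaster thought that this would be a thermal, uncatalysed cycloaddition with both new bonds forming in one step. The forecaster was shown the structures, the changing bonds, the method and the questions, but no number. The forecaster judged that the alkyne would be unactivated. The forecaster reasoned that the amine nitrogen on the propargylic carbon would be slightly withdrawing by induction. The forecaster also reasoned that this nitrogen would lack conjugation with the triple bond, so the substituent should act as little more than a simple alkyl group. The forecaster thought that the benzyl group on the azide would be electronically mild. The forecaster expected the fluorine to be too remote to matter. The forecaster expected the barrier of an ordinary alkyne and alkyl azide pair, since both partners would have to distort considerably before bonding paid back. The forecaster reasoned that contacts between the partners could add a little if some were lost at the saddle point. The forecaster thought that the large flexible substrate could also keep contacts there.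

For the two new bonds, the forecaster reasoned that N6 would carry the larger orbital coefficient in the azide and would attack the terminal carbon C1. The forecaster expected C1-N6 to be the shorter of the two at the saddle point. The forecaster reasoned that N4 would approach the substituted carbon C8 and that the propargylic group would impede that approach, so C8-N4 should be somewhat longer.

In the drawn reactants C1 is the terminal alkyne carbon and C8 carries the methylene group on nitrogen. N6 carries the fluorobenzyl group, N9 is the central azide nitrogen and N4 the terminal one. In the product C1-N6 and C8-N4 are new bonds of the triazole ring.

Read left to right, the step is a cycloaddition of an azide to a terminal alkyne that gives the 1,4-triazole.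

The neural network potential OrbMol v2 provided geometries and energies. The potential approximates ωB97M-V/def2-TZVPD. Energies and geometries both carry a correction from a small network trained on related steps at the potential's target DFT level.

For the energies, the zero is the complex of the two partners, with gas-phase electronic energy.

The step faces a 25.9 kcal/mol barrier. Only one starting arrangement and conformer of the partners was followed.

The blind forecast of 24.0 kcal/mol for the barrier was 1.9 kcal/mol too low.

The overall step comes with a reaction energy of -68.7 kcal/mol between the path's two minima.

Next come the bonds themselves, and here GFN2-xTB yielded both the charges and the Wiberg bond orders.

The forming bonds show a bond order of 0.25 for C1-N6 in the transition structure and a bond order of 0.26 for C8-N4.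

Within the alkyne and the azide, the computation shows a bond order of 2.59 for C1-C8, a bond order of 1.47 for N6-N9 and a bond order of 2.08 for N9-N4.

On the partners as wholes, the substrate has given up electron density at the transition state, and the fluorobenzyl azide has taken up electron density at the saddle point.

The two new ring bonds appear with a C1-N6 length of 1.35 Å at the end of the path and C8-N4 measuring 1.36 Å at the product end.

One forming bond shows C1-N6 at 2.12 Å in the transition state.

The forecast of 2.10 Å for C1-N6 ended up 0.02 Å too short.

The other shows C8-N4 at 2.17 Å in the transition structure.

The forecast of 2.20 Å for C8-N4 came out 0.03 Å too long.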